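In `CO[C:7](C[CH:2]([C:6]#N)[OH:9])=[O:8]>>CO[C:7](C[CH:2]=[O:9])([OH:8])[C:6]#N`, C7-C6 and O8-H9 have to be made, and C2-C6 and O9-H9 have to be broken. The steps of one class all share one pattern of changing bonds between the same elements; in this step a carbon-carbon bond forms, a hydrogen-oxygen bond forms, a carbon-carbon bond breaks, a hydrogen-oxygen bond breaks, a carbon-oxygen single bond becomes a double bond and a carbon-oxygen double bond becomes a single bond; the members are steps that start from one molecule, taken from two public data sets and computed anew. The sorting looks at the changing bonds and at which of them share an atom, at nothing beyond in the molecule; the members hold up to 10 non-hydrogen atoms.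

What does the reactant hold? It is a methyl ester with a cyanohydrin carbon at the other end of its chain. C7 is the ester carbon: it is double-bonded to O8, bears the methoxy group, and is linked through one methylene group to C2. C2 bears a hydrogen, the hydroxyl oxygen O9 with its H9, and the cyano carbon C6, which is triple-bonded to nitrogen.

Which atoms change partners? The cyano group passes from C2 to C7, and H9 passes from O9 to O8. C2-O9 rises to a double bond, and C7-O8 drops to a single bond. At the saddle point, C2, C6, C7, O8, H9 and O9 form a ring of six atoms.

What is new in the product? In `CO[C:7]([OH:8])([C:6]#N)C[CH:2]=[O:9]`, C2 is an aldehyde carbon. C7 now carries a hydroxyl group and a cyano group beside its methoxy group.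

Barriers from the minimum at the reactant end of the path, in electronic energy, in the gas phase, on geometries optimised at B3LYP-D3(BJ)/def2-SVP. At B3LYP-D3(BJ)/def2-SVP this step's barrier is 55.1 kcal/mol, at ωB97M-V/def2-TZVP 56.3 kcal/mol: a move by +1.2 kcal/mol. That move has a median of +4.3 kcal/mol in its class (178 steps computed alike) and runs from +1.9 kcal/mol to +7.0 kcal/mol in eight of ten: this step lies under the lower end of that span. For a next step of this class computed alike, add the class's median to its barrier at B3LYP-D3(BJ)/def2-SVP and allow 2.7 kcal/mol either way for the barrier at ωB97M-V/def2-TZVP: in the class itself that held for eight of ten or more of the steps. Taken as it is, this step's barrier at B3LYP-D3(BJ)/def2-SVP misses the one at ωB97M-V/def2-TZVP by 1.2 kcal/mol; adding the median gives 59.4 kcal/mol and leaves 3.1 kcal/mol: outside the allowance; here the barrier at B3LYP-D3(BJ)/def2-SVP taken as it is lies nearer than the sum. This step is itself among the 178 steps counted.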